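In `COC(OC)[CH2:6][OH:3].C/[CH:1]=[N:4]/C>>COC(OC)[CH:6]=[O:3].C[CH2:1][NH:4]C`, a hydroxyl group sits on C6, an acetal carbon sits next to C6, and a methyl group sits on each of C1 and N4.

The step drawn here, read from left to right, is an uncatalysed transfer of two hydrogens from an alcohol to an imine.

What does the alcohol bring? The alcohol `COC([CH2:6][OH:3])OC` is a two-carbon chain. C6 carries O3, with H3 on that oxygen, and two hydrogens, one of them named H6. The neighbouring acetal carbon bears one hydrogen and two methoxy groups.

What receives the hydrogens? The imine `C/[CH:1]=[N:4]/C` has its double bond between C1 and N4. C1 bears a methyl group and one hydrogen. N4 bears a methyl group and no hydrogen. Every species is drawn neutral, with no formal charge on any atom.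

Which bonds break? There are two. H6-C6 breaks at the carbon of the alcohol, and O3-H3 breaks at its oxygen.

Where do the two hydrogens go? H6-C1 forms, so H6 passes from carbon to carbon. H3-N4 forms, so H3 passes from oxygen to nitrogen. Each hydrogen of the alcohol thus finds its partner at one end of the imine double bond.

Which bonds keep their two atoms and change in order? C6-O3 rises to a double bond. C1-N4 drops to a single bond. Neither counts among the bonds that form or break. No bond to a methoxy group or to a methyl group stands among the changes.

What is new in the products? The aldehyde `COC(C=O)OC` has its carbonyl group directly on the acetal carbon, and that carbon still bears both methoxy groups. The secondary amine `CCNC` has an ethyl group and a methyl group on a nitrogen that now carries a hydrogen.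

Both barriers count from the separated molecules, at B3LYP-D3(BJ)/def2-SVP, with geometries and harmonic frequencies of that level, as ideal gases at 298.15 K and 1 atm each; in this class two molecules meet at the saddle point.

The Gibbs free energy of activation is the electronic barrier plus the changes in zero-point energy and thermal enthalpy, plus the entropy term, which is minus the temperature times the change in entropy.

In electronic energy 18.9 kcal/mol, in free energy 29.9 kcal/mol: this reaction's correction comes to +11.0 kcal/mol.

Two molecules become one unit at the saddle point, so free motion turns into vibration: the entropy term alone comes to +13.1 kcal/mol.

Over 76 counted reactions of the class: a median of +10.6 kcal/mol, +10.0 kcal/mol to +12.3 kcal/mol for four in five; here it lies inside that range.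

Adding 10.6 kcal/mol to the electronic barrier of each of these reactions gave the one in free energy to within 1.7 kcal/mol in at least four cases in five: the margin to keep.

For this reaction the sum is 29.5 kcal/mol, the computed barrier 29.9 kcal/mol: a gap of 0.4 kcal/mol, inside the margin. B3LYP-D3(BJ)/def2-SVP puts this step's electronic barrier too low: on the same geometries ωB97M-V/def2-TZVP gives 29.5 kcal/mol.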